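In `CC(C)(C)O[C:7]1=[CH:8]CCC1` the tert-butoxy group sits on C7, one end of the double bond C7-C8, and the other end, C8, carries a hydrogen. Both carbons belong to a five-membered carbocycle, whose three remaining members are methylene groups. The other reactant, `[N-:5]=[N+:6]=[O:3]`, is an open chain of three atoms: N6 stands in the middle with a formal positive charge, N5 at one end with a formal negative charge, and O3 at the other end with no formal charge.

The two ends of this chain can meet the two alkene carbons in two senses. One sense is `[N-:5]=[N+:6]=[O:3].CC(C)(C)O[C:7]1=[CH:8]CCC1>>CC(C)(C)O[C@@:7]12CCC[C@@H:8]1[N:5]=[N:6][O:3]2`: O3-C7 forms and N5-C8 forms, and the tert-butoxy-bearing carbon ends up at oxygen. The other sense is `[N-:5]=[N+:6]=[O:3].CC(C)(C)O[C:7]1=[CH:8]CCC1>>CC(C)(C)O[C@@:7]12CCC[C@@H:8]1[O:3][N:6]=[N:5]2`: O3-C8 forms and N5-C7 forms, and the tert-butoxy-bearing carbon ends up at nitrogen. Either way C7-C8 drops to a single bond and O3-N6 drops to a single bond, and the new ring holds five atoms: C7, C8, N5, N6 and O3. In the product of the oxygen sense C7 carries two oxygen atoms; in the product of the nitrogen sense it carries one oxygen and one nitrogen.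

From these structures the forecaster reasoned that the tert-butoxy group would feed electron density into the double bond. It reasoned that C8 would then be the nucleophilic carbon, with the largest coefficient in the occupied frontier orbital. The forecaster thought that C7 would be the carbon able to bear positive charge. The forecaster expected that N5 would hold the largest share of the frontier orbitals of the chain. It argued that the best overlap would pair C8 with N5, and that O3 would then close onto C7. The forecaster argued that the reverse sense would fight both the orbital coefficients and the charges. The forecaster expected that the path with the tert-butoxy-bearing carbon at oxygen would have the lower barrier. The forecaster expected that a clear gap would separate the two barriers.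

What follows is electronic energy at ωB97M-V/def2-TZVP on geometries from B3LYP-D3(BJ)/def2-SVP in the gas phase, with each barrier counted from the separated molecules, wherever nothing else is named. The blind forecast that the tert-butoxy-bearing carbon at oxygen path would have the lower barrier holds: the barrier in electronic energy above the separated molecules at ωB97M-V/def2-TZVP//B3LYP-D3(BJ)/def2-SVP in the gas phase on the tert-butoxy-bearing carbon at nitrogen path, 30.3 kcal/mol, is higher than that on the tert-butoxy-bearing carbon at oxygen path, 25.1 kcal/mol. As for the size of the separation, the blind forecast of 4.0 kcal/mol for the gap by which the tert-butoxy-bearing carbon at oxygen path would lie below the other, both barriers taken in electronic energy above the separated molecules at ωB97M-V/def2-TZVP//B3LYP-D3(BJ)/def2-SVP in the gas phase, came out 1.2 kcal/mol too small, which counts as a hit.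

The calculation also follows each path to its saddle point. In both transition states the reacting atoms form a ring of five atoms. The bond orders are of Wiberg's kind, in the IAO basis, at B3LYP-D3(BJ)/def2-SVP. The optimised saddle point of the oxygen sense has 2.31 Å for O3-C7 and 1.99 Å for N5-C8 at the transition state of the tert-butoxy-bearing carbon at oxygen path. The two forming bonds have made 34% of their change in bond order on average. Turning to the nitrogen sense, the optimised saddle point has 2.05 Å for O3-C8 and 2.07 Å for N5-C7 at the transition state of the tert-butoxy-bearing carbon at nitrogen path. The two forming bonds have made 40% of their change in bond order on average.

With both saddle points in hand, the fork can be settled among the computed paths: the tert-butoxy-bearing carbon at oxygen path is favoured over the tert-butoxy-bearing carbon at nitrogen path, of the paths computed. Between the two, the barrier in electronic energy above the separated molecules at ωB97M-V/def2-TZVP//B3LYP-D3(BJ)/def2-SVP in the gas phase of the tert-butoxy-bearing carbon at oxygen path lies 5.2 kcal/mol below that of the tert-butoxy-bearing carbon at nitrogen path.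

What sets the two transition states apart? Where do they stand along their paths? The transition state is early in both paths. How evenly do the two forming bonds move at each saddle point? The synchronicity at the transition state of the tert-butoxy-bearing carbon at nitrogen path, 0.94, is larger than that at the transition state of the tert-butoxy-bearing carbon at oxygen path, 0.67. Within the oxygen sense, at the transition state of the tert-butoxy-bearing carbon at oxygen path, O3-C7 is less advanced than N5-C8.

The two products also differ in energy: the reaction energy in electronic energy between the separate, relaxed molecules of the two sides at ωB97M-V/def2-TZVP//B3LYP-D3(BJ)/def2-SVP in the gas phase on the tert-butoxy-bearing carbon at nitrogen path, -14.7 kcal/mol, is higher than that on the tert-butoxy-bearing carbon at oxygen path, -18.6 kcal/mol. The same two saddle points carry a second pair of barriers as well: the barrier in electronic energy above the separated molecules at B3LYP-D3(BJ)/def2-SVP in the gas phase on the tert-butoxy-bearing carbon at nitrogen path, 24.3 kcal/mol, is higher than that on the tert-butoxy-bearing carbon at oxygen path, 18.4 kcal/mol.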